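Notes to self, starting at the reactant end of the path, with every bond still as drawn on the left: `[CH2:8]=[NH+:1][CH2-:3].CC(C)(C)O/[CH:9]=[CH:2]/C>>CC(C)(C)O[C@H:9]1[CH2:3][NH:1][CH2:8][C@@H:2]1C`.

As drawn, from left to right, this step is a 1,3-dipolar cycloaddition of an azomethine ylide to an alkene.

Reading the left side atom by atom. The three-atom chain runs C8, N1, C3. C8 is a methylene end, double-bonded to N1. N1 carries one hydrogen and the positive charge. C3 is the other methylene end and carries the negative charge. The second partner has its double bond between C9 and C2. C9 carries the oxygen of the tert-butoxy group, C2 carries the methyl group, and the two substituents are drawn on opposite sides of the double bond.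

Now the right side. C8 is bonded to C2 and C3 is bonded to C9, so a ring of five atoms closes: N1, C3, C9, C2, C8. Two bonds form, C8-C2 and C3-C9. C8-N1 drops to a single bond, and C2-C9 drops to a single bond. N1 is a neutral ring nitrogen on this side, still with its hydrogen, and the drawing has no formal charge left anywhere. C9 and C2 are both drawn as stereocentres. This path is the endo one, with the methyl group on C2 as the reference group.

Conventions for these notes: here the level is B3LYP-D3(BJ)/def2-SVP in the gas phase, energies are told in electronic energy and a barrier is measured from the complex of the two partners, save where something else is named. For the bonds, bond orders are Wiberg bond orders in the IAO basis.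

Where do the pairs C8 and C2, C3 and C9 stand at the start of the stretch? The point at 1% of the stretch of the path in which the bonds change has an electronic energy at B3LYP-D3(BJ)/def2-SVP in the gas phase of 2.3 kcal/mol above the complex of the two partners, with 2.77 Å for C8-C2 (bond order 0.08), 2.80 Å for C3-C9 (0.07).

How high is the climb to the transition state? The calculation gives a barrier that comes to 5.8 kcal/mol above the complex of the two partners, in electronic energy at B3LYP-D3(BJ)/def2-SVP in the gas phase. Beside it stands a barrier that comes to 7.0 kcal/mol above the complex of the two partners, in electronic energy at ωB97M-V/def2-TZVP//B3LYP-D3(BJ)/def2-SVP in the gas phase.

Where on the stretch does the transition state lie? 34% of the stretch of the path in which the bonds change lies before the transition state.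

And how far have the bond changes come there? Judged by how far the bond changes have come at the transition state, 26% on average (under 40% early, over 60% late), the transition state is early; the per cent of the stretch says where it lies on the way, which is another measure.

Along the path the bonds change in one stage.

What lengths and bond orders do C8-C2 and C3-C9 have on the other side of the barrier? The point at 97% of the stretch of the path in which the bonds change has an electronic energy at B3LYP-D3(BJ)/def2-SVP in the gas phase of 44.8 kcal/mol below the complex of the two partners, with 1.62 Å for C8-C2 (bond order 0.95), 1.81 Å for C3-C9 (0.87).

Keep in mind, the point at 97% of that stretch is not the path's end: its energy stands 12.0 kcal/mol above the minimum at the product end of the path. The step as a whole comes with a reaction energy of -56.8 kcal/mol between the minima at the two ends of the path, in electronic energy at B3LYP-D3(BJ)/def2-SVP in the gas phase. On the same geometries the more reliable ωB97M-V/def2-TZVP gives this step a reaction energy of -65.7 kcal/mol.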